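`O=[CH:5][NH:7][CH2:2]CO`

How does this molecule split into two fragments, and how high is the climb?

Let us begin with the ring of atoms in which the bonds change: at the transition state the reacting atoms form a ring of four atoms, H2, C2, N7 and C5. Here is the reaction as drawn, with labels on C2, N7 and C5 (H2 is a hydrogen that starts on C2): `O=[CH:5][NH:7][CH2:2]CO>>O=[CH2:5].[H]/[N:7]=[CH:2]/CO`. Read the left side slowly. C5 is the carbonyl carbon, and it carries the oxygen through a double bond. N7 is joined to both C5 and C2. C2 carries H2 and the chain that ends in the hydroxyl group. Walk round the ring now: H2 is bonded to C2, C2 to N7 and N7 to C5, and the link from C5 to H2 is the one still missing on this side.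

Now read the right side. One fragment holds C5, the oxygen and H2; the other holds N7, C2 and the chain with the hydroxyl group. The former H2 stands on C5, so the C5-H2 bond forms. C2-H2 breaks. N7-C5 breaks as well, and the molecule parts in two. C2-N7 rises to a double bond. Three things stay open, and we will take them one at a time.

One convention for the numbers: what follows is electronic energy at B3LYP-D3(BJ)/def2-SVP in the gas phase wherever nothing else is named, with each barrier counted from the minimum at the reactant end of the path. Bond orders are Wiberg bond orders in the IAO basis.

Look now at the three bonds C5-H2, C2-H2 and N7-C5: at 1% of the stretch of the path in which the bonds change the electronic energy at B3LYP-D3(BJ)/def2-SVP in the gas phase is 20.1 kcal/mol above the minimum at the reactant end of the path, with C5-H2 at 2.33 Å (bond order 0.00), C2-H2 at 1.11 Å (0.94), N7-C5 at 1.42 Å (1.04).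

Where on this path does the transition state lie? The transition state lies at 59% of the stretch of the path in which the bonds change, and judged by how far the bond changes have come, the transition state is late.

How high is the climb to it? It comes out as an 87.6 kcal/mol barrier in electronic energy above the minimum at the reactant end of the path at B3LYP-D3(BJ)/def2-SVP in the gas phase. Right beside it stands an 88.7 kcal/mol barrier in electronic energy above the minimum at the reactant end of the path at ωB97M-V/def2-TZVP//B3LYP-D3(BJ)/def2-SVP in the gas phase. The path has a single stage.

Do the two bonds at H2 change together or one after the other? Along the path C2-H2 and C5-H2 change together. And where does N7-C5 stand at the transition state beside C2-H2? C2-H2 is further along than N7-C5 at the transition state.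

Now return to C5-H2, C2-H2 and N7-C5 once more: at 99% of the stretch of the path in which the bonds change the electronic energy at B3LYP-D3(BJ)/def2-SVP in the gas phase is 60.6 kcal/mol above the minimum at the reactant end of the path, with C5-H2 at 1.12 Å (bond order 0.89), C2-H2 at 2.21 Å (0.01), N7-C5 at 2.16 Å (0.14). At 99% of that stretch the path is not yet at its end: the energy there lies 25.2 kcal/mol above the minimum at the product end of the path. The whole step carries a 35.4 kcal/mol reaction energy in electronic energy between the minima at the two ends of the path at B3LYP-D3(BJ)/def2-SVP in the gas phase.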